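Let us put the chloro member on the board: `C[C:5](=O)[O:4]/[CH:9]=[C:7](/Cl)[C:3](C)=[O:2]>>C[C:5](=O)[O:2]/[C:3](C)=[C:7](/Cl)[CH:9]=[O:4]`. Reading along the chain, the acetyl carbon C5 is bonded to O4, O4 sits on C9, C9 is double-bonded to C7, and C7 carries the ketone carbon C3 with its oxygen O2. As drawn, O2-C5 forms and O4-C5 breaks, and the acetyl group passes from one oxygen to the other. In the chain, C3-C7 and C9-O4 rise to a double bond; O2-C3 and C7-C9 drop to a single bond.

The cyanomethyl member, `C[C:5](=O)[O:4]/[CH:9]=[C:7](/CC#N)[C:3](C)=[O:2]`, has the same skeleton. The one change is the group on C7: a chlorine in one member, a cyanomethyl group in the other. C7 is none of the three atoms that gain or lose a σ bond as the acetyl group moves, and it is bonded to neither oxygen.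

From the structures one would expect negative charge to spread over both oxygens and onto C7 at the transition state. The forecaster reasoned that a chlorine directly on C7 should pull density from that carbon and favour this charge-separated arrangement. It reasoned that a saturated carbon would insulate the cyano function and attenuate its pull. The forecaster expected the chloro member to have the lower barrier, and it guessed a figure for the gap.

We need energies now: unless something else is named, an energy here is an electronic energy at ωB97M-V/def2-TZVP on geometries from B3LYP-D3(BJ)/def2-SVP in the gas phase, and a barrier is counted from the reactant at its lowest located minimum. The blind forecast that the chloro member would have the lower barrier holds: the barrier in electronic energy above the reactant at its lowest located minimum at ωB97M-V/def2-TZVP//B3LYP-D3(BJ)/def2-SVP in the gas phase for the cyanomethyl member, 20.0 kcal/mol, is higher than that for the chloro member, 17.0 kcal/mol. As for the margin, the blind forecast of 1.5 kcal/mol for the gap by which the chloro member would lie below the other, both barriers taken in electronic energy above the reactant at its lowest located minimum at ωB97M-V/def2-TZVP//B3LYP-D3(BJ)/def2-SVP in the gas phase, came out 1.5 kcal/mol too small, which counts as a hit. Set side by side, the barrier in electronic energy above the reactant at its lowest located minimum at ωB97M-V/def2-TZVP//B3LYP-D3(BJ)/def2-SVP in the gas phase of the chloro member lies 3.0 kcal/mol below that of the cyanomethyl member.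

Now we look at each member's transition state, taking the new bond O2-C5, then the breaking bond O4-C5. The bond orders are of Wiberg's kind, in the IAO basis, at B3LYP-D3(BJ)/def2-SVP. On these two bonds and on how evenly they change, the two members are about the same in the mean share of their change in bond order that the two forming and breaking bonds have made, the share of its change in bond order that O2-C5 has made, the share of its change in bond order that O4-C5 has made and the synchronicity, all at the transition state. As for position along the path, the transition state is central in both members.

Where does each step end? Here the reaction energy in electronic energy between the separate, relaxed molecules of the two sides at ωB97M-V/def2-TZVP//B3LYP-D3(BJ)/def2-SVP in the gas phase for the chloro member, 1.3 kcal/mol, is lower than that for the cyanomethyl member, 3.8 kcal/mol.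

One last line for the board: the barrier in electronic energy above the reactant at its lowest located minimum at B3LYP-D3(BJ)/def2-SVP in the gas phase for the cyanomethyl member, 18.0 kcal/mol, is higher than that for the chloro member, 14.3 kcal/mol.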